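A: Take the groups in `COc1c(OC)cc(cc1OC)N1[C@H](c2ccc(OC)c([c:9]2)OC[CH:8]=[CH2:4])C(C1=O)=C>>O1c2[c:9](c([C@H]3N(c4cc(c(OC)c(OC)c4)OC)C(=O)C3=C)ccc2OC)[CH2:4][CH:8]C1`. C9 is an aryl carbon carrying the radical, and its two ring neighbours bear the allyl ether oxygen and the four-membered nitrogen ring. C4 is the methylene end of the allyl group, and C8 is its inner alkene carbon.

B: Which bonds change?

A: C4-C9 forms, and C4-C8 becomes single. In the product the radical sits on C8. The reaction is a six-membered ring closure by an aryl radical on an allyl group.

B: What would one expect from the structures alone?

A: The forecaster reasoned that a poorly stabilised aryl radical should attack readily. It argued that the short tether must bend to bring C4 up to C9, and that this should add some cost to the barrier.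

B: And the forming bond?

A: The forecaster expected a strongly exothermic step with an early transition state. It concluded that the forming bond should be long there.

B: So how long are the two bonds at the saddle point?

A: The computed structure shows C4-C9 of length 2.32 Å at the saddle point and a C4-C8 distance of 1.34 Å in the transition state. The guess of 2.32 Å for C4-C9 was right to the printed digit.

B: What do the structures on either side give?

A: For the alkene carbons, the calculation returns a C4-C8 length of 1.32 Å at the reactant end and a C4-C8 distance of 1.49 Å at the product end of the path. The new bond comes out with C4-C9 of length 1.52 Å at the end of the path.

B: How large is the barrier, then?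

A: The measure is gas-phase electronic energy, from the path's first minimum. The energies and coordinates were taken from OrbMol v2, which is a neural network potential. This step has a barrier of 4.2 kcal/mol. The blind forecast of 7.5 kcal/mol for the barrier turned out 3.3 kcal/mol too high. The barrier comes from one starting conformer.

B: And where does the step end?

A: It comes out with a reaction energy of -36.5 kcal/mol from start to end of the path. The potential imitates ωB97M-V in def2-TZVPD.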